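Bonds to make in `C=C[C:6](C(=O)OC)=[N+:9]=[N-:5].CO[C:8]#[C:4]C>>C=C[C@@:6]1(C(=O)OC)[N:9]=[N:5][C:4](C)=[C:8]1OC`: C6-C8 and N5-C4. The step drawn here, read from left to right, is a 1,3-dipolar cycloaddition of a diazo compound to an alkyne.

Notes on the partners. The diazo compound is a methyl ester: C6 carries the diazo unit through N9, a vinyl group and the ester group. N5 is the terminal nitrogen, N9 has the formal plus charge and N5 the formal minus. The other molecule is an alkyne with a methoxy group on C8 and a methyl group on C4. The pairing to keep straight: the diazo carbon C6 bonds to the methoxy-bearing C8, and the terminal N5 bonds to the methyl-bearing C4. Nothing breaks outright. C6-N9 drops to a single bond, and C8-C4 drops from triple to double. The product is a neutral five-membered ring of C6, N9, N5, C4 and C8, with double bonds between N9 and N5 and between C4 and C8. C6 is a stereocentre there, drawn as one enantiomer. At the saddle point the reacting atoms form a ring of five atoms, and the ester carbonyl on C6 is s-trans: its oxygen lies on the side of its bond to C6 away from the double bond C6-N9.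

All barriers rest on electronic energies from B3LYP-D3(BJ)/def2-SVP; no structure was relaxed in a solvent model: each such model acts on the gas-phase geometries as they are; as its zero a barrier has the separated molecules. For this step a barrier of 16.7 kcal/mol in the gas phase stands beside one of 17.6 kcal/mol in a conductor-like polarizable continuum model of toluene, a shift of +0.9 kcal/mol with the change of medium. With 739 steps of this class counted, the same change of medium shifts the barrier by +1.0 kcal/mol in the median, and by +0.1 kcal/mol to +1.7 kcal/mol in eight of ten; this step, itself counted, lies within that span. For a further step that belongs to this class, the barrier in the gas phase plus 1.0 kcal/mol serves as the estimate of the one in the conductor-like model of toluene, in most cases within 0.9 kcal/mol, the span's greatest distance from the median; that margin is on the change of medium alone; with 0.9 kcal/mol of margin on 1.0 kcal/mol, eight cases of ten share the sign of the shift, while its size runs from +0.1 kcal/mol to +1.7 kcal/mol: which way is settled, how far is not. Taking this step as the case, 16.7 kcal/mol plus 1.0 kcal/mol is 17.7 kcal/mol; the calculation in the conductor-like model of toluene gives 17.6 kcal/mol, a distance of 0.1 kcal/mol, inside the margin; with nothing added the gap would be 0.9 kcal/mol.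

How often such an estimate holds was counted on some computed cases of the class; for further cases it may hold less often.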